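What sits on the reacting atoms of `c1coc([C:6]([CH2:1][CH2:4][CH:9]=[CH2:2])=[CH2:5])n1`? An oxazole ring stands on C6, and it is the one group on the reacting carbons. C6 is bonded to the ring carbon that lies between the ring oxygen and the ring nitrogen. C6 also carries the methylene end C5 by a double bond and the methylene C1 by a single bond. C1 is joined to the methylene C4, C4 to C9, and C9 is doubly bonded to the methylene end C2. The six carbons thus run C5, C6, C1, C4, C9, C2, with a double bond at each end of the chain.

What has to change? The reaction is `c1coc([C:6]([CH2:1][CH2:4][CH:9]=[CH2:2])=[CH2:5])n1>>c1coc([C:6](=[CH2:1])[CH2:5][CH2:2][CH:9]=[CH2:4])n1`. C2-C5 forms and C4-C1 breaks. C9-C4 rises to a double bond and C1-C6 rises to a double bond. C2-C9 drops to a single bond and C6-C5 drops to a single bond. The product `C=CCCC(=C)c1ncco1` has the very constitution of the reactant, with C1 and C5 having traded places.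

Where, then, is the fork? The bonds are the same on both paths, and only the name of the shape differs. The reacting atoms form a ring of six atoms at the transition state, a boat on one path and a chair on the other.

What could be said from the drawing alone? The forecaster reasoned that the ring on C6 would act alike on both paths. It argued that the four methylene ends would offer nothing to steer the choice. The forecaster judged that the choice would rest on the intrinsic difference between the two shapes. It reasoned that the boat would hold the middle atoms C6 and C9 in a repulsive contact and that the chair would keep them apart. It thought that the boat would also suffer eclipsed carbon-hydrogen bonds. The forecaster expected that the chair barrier would lie below the boat barrier. It guessed that the gap would be the one typical of an unconstrained acyclic diene.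

What follows is electronic energy at ωB97M-V/def2-TZVP on geometries from B3LYP-D3(BJ)/def2-SVP in the gas phase wherever nothing else is named, with each barrier counted from the reactant at its lowest located minimum. For the order of the two barriers, the blind forecast that the chair path would have the lower barrier holds: the barrier in electronic energy above the reactant at its lowest located minimum at ωB97M-V/def2-TZVP//B3LYP-D3(BJ)/def2-SVP in the gas phase on the chair path, 34.3 kcal/mol, is lower than that on the boat path, 44.6 kcal/mol. Next the size of the gap: the blind forecast of 7.0 kcal/mol for the gap by which the chair path would lie below the other, both barriers taken in electronic energy above the reactant at its lowest located minimum at ωB97M-V/def2-TZVP//B3LYP-D3(BJ)/def2-SVP in the gas phase, came out 3.3 kcal/mol too small. The chair path is favoured over the boat path, of the paths computed, and the barrier in electronic energy above the reactant at its lowest located minimum at ωB97M-V/def2-TZVP//B3LYP-D3(BJ)/def2-SVP in the gas phase of the chair path lies 10.3 kcal/mol below that of the boat path.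

And the energy between the two sides of the reaction? The reaction energy in electronic energy between the separate, relaxed molecules of the two sides at ωB97M-V/def2-TZVP//B3LYP-D3(BJ)/def2-SVP in the gas phase on the boat path, 0.0 kcal/mol, and that on the chair path, 0.0 kcal/mol, are about the same.

How far does the ordering hang on the functional? In the calculation, the barrier in electronic energy above the reactant at its lowest located minimum at B3LYP-D3(BJ)/def2-SVP in the gas phase on the chair path, 28.3 kcal/mol, is lower than that on the boat path, 38.7 kcal/mol.

What do the two saddle points look like? A measure is needed for that, and by bond order is meant the Wiberg bond order in the IAO basis, at B3LYP-D3(BJ)/def2-SVP. Start with the boat path: C2-C5 at the boat transition state, 2.15 Å, and C4-C1, 2.13 Å, are about the same. On average the two forming and breaking bonds stand at 49% of their change in bond order at the boat transition state, with a synchronicity of 0.91 at the boat transition state. On the chair path, C2-C5 at the chair transition state, 1.79 Å, and C4-C1, 1.78 Å, are about the same, and at the chair transition state, C2-C5 is further along than C4-C1. On average the two forming and breaking bonds stand at 49% of their change in bond order at the chair transition state, with a synchronicity of 0.61 at the chair transition state.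

How do the two paths stand side by side? The mean share of their change in bond order that the two forming and breaking bonds have made at the boat transition state, 49%, and that at the chair transition state, 49%, are about the same, and the transition state is central in both paths. As for the balance between the two bonds, the synchronicity at the chair transition state, 0.61, is smaller than that at the boat transition state, 0.91. For the breaking bond, C4-C1 at the chair transition state, 1.78 Å, is shorter than that bond at the boat transition state, 2.13 Å. For the forming bond, C2-C5 at the chair transition state, 1.79 Å, is shorter than that bond at the boat transition state, 2.15 Å.

Does the C2-C5 distance at the transition state go with the barrier here?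

In this pair the lower barrier in electronic energy above the reactant at its lowest located minimum at ωB97M-V/def2-TZVP//B3LYP-D3(BJ)/def2-SVP in the gas phase goes with the shorter C2-C5 distance at the transition state.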